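Take the structures as drawn: `c1c(ccc(c1)CNC(=O)c1[c:2]([O-:4])c(n2CCOC(C)(c2n1)C)=O)F.Fc1ccc([CH2:7][Br:8])cc1>>C1(c2n(c([c:2](c(n2)C(NCc2ccc(cc2)F)=O)[O:4][CH2:7]c2ccc(F)cc2)=O)CCO1)(C)C.[Br-:8]`. On the substrate, O4 carries the formal negative charge and sits on the ring carbon C2. Two ring carbons flank C2: one bears the amide group with its fluorobenzyl arm, and the other is the carbonyl carbon of the ring. On the fluorobenzyl bromide, C7 is a methylene carbon that holds Br8 and a fluorine-bearing benzene ring. The step is an SN2 attack on an alkyl halide by an aryloxide. Two changes can be read off the drawing: O4-C7 forms and C7-Br8 breaks. In the product O4 is a neutral ether oxygen between C2 and C7, and Br8 is a bromide ion.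

The drawing gives two sides and no distances, so what has to be known? How long is each of the two bonds where it is whole? The computation gives C7-Br8 of length 1.98 Å in the path's first minimum, and O4-C7 at 1.44 Å at the product end. What, then, does the saddle point between those two sides look like, and how far apart are the atoms there? The optimised structure has 2.00 Å for O4-C7 and 2.54 Å for C7-Br8 at the saddle point. How are the three atoms arranged around C7? They make an angle O4-C7-Br8 of 165° in the transition structure.

Distances between different pairs of atoms are hard to weigh against each other, and a sceptic asks for a measure of the bonding itself. GFN2-xTB yielded the Wiberg bond orders and the charges. The computed structure carries O4-C7 with a bond order of 0.30 in the transition state, alongside C7-Br8 with a bond order of 0.45. And what of the link between the oxygen and its ring? Here the computation gives C2-O4 with a bond order of 1.39.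

Which partner supplies the electrons for the new bond? In the calculation, the substrate has given up charge at the saddle point, and the fluorobenzyl bromide has taken up charge at the saddle point.

One question is left open: how high is the barrier? Both energies and geometries were taken from a neural network potential, OrbMol v2. Gas-phase electronic energy is meant, counted from the complex of the two partners, unless said otherwise. For this step the calculation arrives at a 16.4 kcal/mol barrier. The path began from one starting conformer. The potential was built to copy ωB97M-V/def2-TZVPD.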